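How high is the barrier for swinging one ring past the other in these two molecules? Begin with the drawings, and leave the energies for the end. The first is `O[c:5]1ccc(Cl)[cH:4][c:1]1-[n:3]1[cH:6]cn[c:7]1-[c:8]1ccc(C(F)(F)F)cc1`, compound P, and the second is `c1(-c2[n:14][n:15]([c:12]([cH:11]2)-[c:9]2[c:16]([OH:13])c(OC)c(OC)c[cH:19]2)-[c:20]2ccc(OC)c[cH:18]2)ccccc1`, compound Q. The step, each time, is a turn around the bond linking two aromatic rings, through the plane. In each drawing that bond joins a benzene ring to a five-membered ring holding two nitrogens, and the five-membered ring carries a further aryl group of its own. Behind both geometries and energies stands OrbMol v2 (a neural network potential). Now read what differs at the bond itself. In compound P the five-membered ring is an imidazole attached through its nitrogen N3, whose ring neighbours are the carbons C6 and C7. In compound Q it is a pyrazole attached through its carbon C12, whose ring neighbours are C11 and N15, and N15 is bonded to the second ring nitrogen, N14.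

Take compound P first, and read the atoms on each side of the bond in pairs. Next to the axis of compound P, C6 bears a hydrogen, C7 bears an aryl ring, C4 bears a hydrogen and C5 bears a hydroxy group. Going through the plane brings C7 of compound P past C4 and C6 past C5. Where C7 of compound P passes C4, C8···H4 closes to 2.19 Å at the saddle. The angle between the two ring planes of compound P goes from about 60° in the first minimum to 0° at the saddle point and to about 60° in the second minimum. C7-C8 of compound P turns as well on the way. On that ring a trifluoromethyl group sits opposite C8, and the benzene ring bearing C1 has a chlorine on the carbon bonded to C4.

Compound Q gets the same reading. Next to the axis of compound Q, C16 bears a hydroxy group, C19 bears a hydrogen, N15 bears an aryl ring and C11 bears a hydrogen. In the flat form of compound Q N15 lines up with C19, and C11 with C16. The dihedral angle N15-C12-C9-C16 of compound Q is 180° in the transition state. At the saddle point, where N15 of compound Q meets C19, C20···H19 is down to 2.29 Å. On the edge where C11 of compound Q faces C16, the closest contact at the transition state is H11···O13 at 2.19 Å. C12-C9 of compound Q is 1.47 Å in the first minimum, 1.48 Å at the saddle and 1.47 Å in the second minimum. At the transition state the angle C11-C12-C9 of compound Q comes to 129°; it is 130° in the first minimum and 130° in the second minimum. The angle between the two ring planes of compound Q goes from about 50° in the first minimum to 0° at the saddle and to about 50° in the second minimum. The group joined through C20-N15 of compound Q turns as well. That group is a benzene ring with a methoxy group opposite C20, two further methoxy groups follow C16 around its own ring, and the pyrazole carries a phenyl ring on the carbon bonded to N14.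

Now the energies. Counting starts at the starting form, with gas-phase electronic energy. The calculation finds a 9.9 kcal/mol barrier for compound P and a saddle point 4.1 kcal/mol above the start for compound Q. One starting conformer of each molecule was followed. Each path ends in a form drawn like its start. End minus start of compound P is 0.0 kcal/mol, too little to call one the lower. The end of compound Q lies at 0.1 kcal/mol against the start, which counts as level. The potential was fitted to ωB97M-V/def2-TZVPD. Each path was traced from the first minimum through the transition state to the second minimum. Each molecule has a single computed transition state here, and more may exist. Set the two paths side by side now. The barrier of compound P is 5.8 kcal/mol higher than that of compound Q. Keep the chlorine, the methoxy groups and the trifluoromethyl group in view when you read that gap. These molecules differ in more than the groups beside the axis.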